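`O=[S:4]1(=O)[CH2:8][CH:2]=[CH:10][CH:5]=[C:7](c2ccoc2)[CH2:9]1`

Reading the drawing: the sulfonyl sulfur S4 carries two oxo oxygens and sits between two methylene groups, C8 and C9, in `O=[S:4]1(=O)[CH2:8][CH:2]=[CH:10][CH:5]=[C:7](c2ccoc2)[CH2:9]1>>O=[S:4]=O.c1cc([C:7](/[CH:5]=[CH:10]\[CH:2]=[CH2:8])=[CH2:9])co1`. The step drawn here, read from left to right, is a cheletropic loss of sulfur dioxide from a 2,7-dihydrothiepine 1,1-dioxide to a hexa-1,3,5-triene whose middle double bond is cis along the chain. The reactant ring has seven atoms, in the order S4, C8, C2, C10, C5, C7, C9. Beside C8 stands C2, which bears one hydrogen and is double-bonded to C10; C10 bears one hydrogen and is singly bonded to C5, which bears one hydrogen and is double-bonded to C7. C7, beside C9, carries the one substituent on the carbons of the ring: a furan ring joined through a carbon one atom removed from its oxygen. Two bonds break, C8-S4 and C9-S4, and S4 departs with both oxygens as sulfur dioxide, `O=S=O`. C8-C2, C10-C5 and C7-C9 each rise to a double bond, while C2-C10 and C5-C7 each drop to a single bond. The new molecule `[CH2:8]=[CH:2]/[CH:10]=[CH:5]\[C:7](=[CH2:9])c1ccoc1` is an open chain: C8 and C9 are now terminal methylene ends, each bearing two hydrogens and a double bond to carbon, with no bond to sulfur. The two barriers told here count from the reactant at its lowest located minimum; in this class one molecule passes through the saddle point; all at B3LYP-D3(BJ)/def2-SVP, geometries and harmonic frequencies too, as an ideal gas at 298.15 K and 1 atm. To reach a free energy of activation the electronic barrier is corrected for zero-point energy, for thermal enthalpy and, through minus the temperature times its change, for entropy. This step's barrier goes from 20.4 kcal/mol in electronic energy to 16.4 kcal/mol in free energy: by -4.0 kcal/mol. Taken alone the entropy term amounts to -2.0 kcal/mol; with one molecule, translation is kept and rotation nearly so, and what changes is vibration. Among 109 steps of this class the correction runs from -4.7 kcal/mol to -3.1 kcal/mol in four cases of five, with -4.0 kcal/mol as its median; the step told here lies inside that range. With 4.0 kcal/mol taken off, the electronic barrier met the barrier in free energy within 0.9 kcal/mol in at least four of five counted steps; the same serves for a further step of the class. Here: 20.4 kcal/mol less 4.0 kcal/mol leaves 16.4 kcal/mol, against 16.4 kcal/mol computed: 0.0 kcal/mol apart, inside the margin.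

How often such an estimate holds was counted on some computed cases of the class; for further cases it may hold less often.

On the same geometries the more reliable ωB97M-V/def2-TZVP gives this step an electronic barrier of 37.3 kcal/mol.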